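What is the barrier of the step `O=C1CC[N+:8](=[CH2:9])[N-:7]1.CC[C:3]#[CH:4]>>CC[C:3]1=[CH:4][CH2:9][N:8]2CCC(=O)[N:7]21`, and how does its value depend on the kind of energy and the level of theory quoted?

In the first reactant, `[CH2:9]=[N+:8]1CCC(=O)[N-:7]1`, the methylene end C9 is doubly bonded to the positive ring nitrogen N8. N8 is bonded to the negative nitrogen N7, and N7 sits next to the ring carbonyl group. In the second reactant, `[CH:4]#[C:3]CC`, C4 is the terminal carbon of the triple bond and carries one hydrogen, while C3 carries the ethyl group. The new bond C9-C4 forms and the new bond N7-C3 forms, so a second five-membered ring closes across N7 and N8. C9-N8 drops to a single bond, and C4-C3 is drawn as a double bond in the product.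

The step drawn here, read from left to right, is a 1,3-dipolar cycloaddition of an azomethine imine to an alkyne.

The forecaster reasoned that the ethyl group was only a weak donor. It concluded that the alkyne should be essentially unactivated, and that the barrier should stay clear of the low end seen with strongly electron-poor dipolarophiles. The forecaster reasoned that two new sigma bonds would replace one pi bond of the alkyne and the carbon-nitrogen pi bond of the dipole. It expected the charge separation of the dipole to be neutralised and the step to be strongly exothermic.

Every barrier needs a stated convention. The setting, unless another is named: electronic energy, ωB97M-V/def2-TZVP//B3LYP-D3(BJ)/def2-SVP, the gas phase, with a barrier measured from the separated molecules. On this footing the calculation finds a barrier of 8.9 kcal/mol in electronic energy above the separated molecules at ωB97M-V/def2-TZVP//B3LYP-D3(BJ)/def2-SVP in the gas phase. The blind forecast of 18.0 kcal/mol for the barrier in electronic energy above the separated molecules at ωB97M-V/def2-TZVP//B3LYP-D3(BJ)/def2-SVP in the gas phase lies 9.1 kcal/mol over the calculated value.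

Zero-point energy is the vibrational energy that a molecule keeps even at absolute zero. With this term the saddle point stands at a barrier of 10.0 kcal/mol in electronic energy with zero-point energy above the separated molecules at ωB97M-V/def2-TZVP//B3LYP-D3(BJ)/def2-SVP in the gas phase. Enthalpy brings a barrier of 9.4 kcal/mol in enthalpy above the separated molecules at ωB97M-V/def2-TZVP//B3LYP-D3(BJ)/def2-SVP in the gas phase. The barrier, counted from the separated molecules, moves by 0.5 kcal/mol when enthalpy takes the place of electronic energy at B3LYP-D3(BJ)/def2-SVP in the gas phase: the two values count as about the same. Free energy is the next kind, and its harmonic form yields a barrier of 23.3 kcal/mol in free energy (harmonic, 1 atm) above the separated molecules at ωB97M-V/def2-TZVP//B3LYP-D3(BJ)/def2-SVP in the gas phase. Treating the low modes after Grimme yields a barrier of 23.2 kcal/mol in free energy (low modes after Grimme, 1 atm) above the separated molecules at ωB97M-V/def2-TZVP//B3LYP-D3(BJ)/def2-SVP in the gas phase. The standard state is the last choice, and here the harmonic form comes to a barrier of 21.4 kcal/mol in free energy (harmonic, 1 M) above the separated molecules at ωB97M-V/def2-TZVP//B3LYP-D3(BJ)/def2-SVP in the gas phase. The Grimme treatment comes to a barrier of 21.3 kcal/mol in free energy (low modes after Grimme, 1 M) above the separated molecules at ωB97M-V/def2-TZVP//B3LYP-D3(BJ)/def2-SVP in the gas phase.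

The same geometries can then be taken to other levels. The barrier in electronic energy above the separated molecules in the gas phase, always with the saddle point and the minima on both sides as optimised at B3LYP-D3(BJ)/def2-SVP, comes to 4.1 kcal/mol at B3LYP-D3(BJ)/def2-SVP, 9.9 kcal/mol at M06-2X/def2-TZVP, 8.8 kcal/mol at ωB97X-D/6-311+G(d,p), 10.6 kcal/mol at ωB97X-D/def2-TZVP and 8.9 kcal/mol at ωB97M-V/def2-TZVP. Pair by pair, set against B3LYP-D3(BJ)/def2-SVP, M06-2X/def2-TZVP//B3LYP-D3(BJ)/def2-SVP raises the barrier, counted from the separated molecules, by 5.8 kcal/mol; both barriers are in electronic energy in the gas phase. Next, set against B3LYP-D3(BJ)/def2-SVP, ωB97X-D/6-311+G(d,p)//B3LYP-D3(BJ)/def2-SVP raises the barrier, counted from the separated molecules, by 4.7 kcal/mol; both barriers are in electronic energy in the gas phase. Then, set against B3LYP-D3(BJ)/def2-SVP, ωB97X-D/def2-TZVP//B3LYP-D3(BJ)/def2-SVP raises the barrier, counted from the separated molecules, by 6.5 kcal/mol; both barriers are in electronic energy in the gas phase.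

The step leads to the bicyclic product `CCC1=CCN2CCC(=O)N12`. The path shows a reaction energy of -53.1 kcal/mol in electronic energy between the minima at the two ends of the path at ωB97M-V/def2-TZVP//B3LYP-D3(BJ)/def2-SVP in the gas phase. The same path shows a reaction energy of -53.8 kcal/mol in electronic energy between the minima at the two ends of the path at B3LYP-D3(BJ)/def2-SVP in the gas phase. The step shows a reaction energy of -60.3 kcal/mol in electronic energy between the separate, relaxed molecules of the two sides at ωB97M-V/def2-TZVP//B3LYP-D3(BJ)/def2-SVP in the gas phase. The blind forecast of -47.0 kcal/mol for the reaction energy in electronic energy between the separate, relaxed molecules of the two sides at ωB97M-V/def2-TZVP//B3LYP-D3(BJ)/def2-SVP in the gas phase lies 13.3 kcal/mol over the calculated value.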